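Look at the two partners first: `C/[CH:3]=[N+:6](/C)[O-:2].C[C:7](C)=[CH:5]CC#N>>C[C@@H:3]1[N:6](C)[O:2][C@@H:5](CC#N)[C:7]1(C)C`. In the nitrone, C3 carries a methyl group and one hydrogen and is doubly bonded to N6. N6 carries a methyl group and the formal positive charge, and O2 carries the formal negative charge. In the alkene, C7 carries two methyl groups, and C5 carries one hydrogen and the cyanomethyl chain.

As drawn, from left to right, this step is a 1,3-dipolar cycloaddition of a nitrone to an alkene.

As drawn, C3-C7 forms and O2-C5 forms, and the product has a ring of five atoms.

The forecaster reasoned that the cyanomethyl group gave only a weak pull and left little electronic bias. One would expect three methyl groups around the new C3-C7 bond to push the barrier above that of a nitrone adding to a simple terminal alkene. The barrier should still be short of prohibitive. The forecaster expected a clearly exothermic step because two new single bonds replace the pi parts of two double bonds. It reasoned that the lost alkene substitution and the methyl groups side by side in the product should temper that release. The step should then release somewhat less than one with a lightly substituted alkene.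

One convention comes first: here the level is ωB97M-V/def2-TZVP//B3LYP-D3(BJ)/def2-SVP in the gas phase, energies are told in electronic energy and a barrier is measured from the separated molecules, save where something else is named. The calculation gives a 20.7 kcal/mol barrier in electronic energy above the separated molecules at ωB97M-V/def2-TZVP//B3LYP-D3(BJ)/def2-SVP in the gas phase.

The blind forecast of 21.0 kcal/mol for the barrier in electronic energy above the separated molecules at ωB97M-V/def2-TZVP//B3LYP-D3(BJ)/def2-SVP in the gas phase was 0.3 kcal/mol too high, which counts as a hit.

A synthetic chemist rarely stops at the bare electronic energy, so the next kinds come one at a time. Adding zero-point energy yields a 22.6 kcal/mol barrier in electronic energy with zero-point energy above the separated molecules at ωB97M-V/def2-TZVP//B3LYP-D3(BJ)/def2-SVP in the gas phase. Going from electronic energy to electronic energy with zero-point energy at B3LYP-D3(BJ)/def2-SVP in the gas phase raises the barrier, counted from the separated molecules, by 1.9 kcal/mol.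

The enthalpy of activation is the heat content of the saddle point minus that of the starting molecules.

For this step the figure is a 21.6 kcal/mol barrier in enthalpy above the separated molecules at ωB97M-V/def2-TZVP//B3LYP-D3(BJ)/def2-SVP in the gas phase. Going from electronic energy to enthalpy at B3LYP-D3(BJ)/def2-SVP in the gas phase moves the barrier, counted from the separated molecules, by 0.9 kcal/mol: the two values count as about the same.

Free energy comes next, with a 37.1 kcal/mol barrier in free energy (harmonic, 1 atm) above the separated molecules at ωB97M-V/def2-TZVP//B3LYP-D3(BJ)/def2-SVP in the gas phase. Going from electronic energy to free energy (harmonic, 1 atm) at B3LYP-D3(BJ)/def2-SVP in the gas phase raises the barrier, counted from the separated molecules, by 16.4 kcal/mol. Handling the low modes after Grimme yields a 37.1 kcal/mol barrier in free energy (low modes after Grimme, 1 atm) above the separated molecules at ωB97M-V/def2-TZVP//B3LYP-D3(BJ)/def2-SVP in the gas phase. Changing the standard state brings a 35.2 kcal/mol barrier in free energy (harmonic, 1 M) above the separated molecules at ωB97M-V/def2-TZVP//B3LYP-D3(BJ)/def2-SVP in the gas phase. With both changes in place, the figure is a 35.2 kcal/mol barrier in free energy (low modes after Grimme, 1 M) above the separated molecules at ωB97M-V/def2-TZVP//B3LYP-D3(BJ)/def2-SVP in the gas phase.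

So far every count began at the separated molecules. The two partners can also start from the complex that they form. From there the climb comes to a 27.0 kcal/mol barrier in electronic energy above the complex of the two partners at ωB97M-V/def2-TZVP//B3LYP-D3(BJ)/def2-SVP in the gas phase. The same complex serves as the zero for a 31.9 kcal/mol barrier in free energy (harmonic, 1 atm) above the complex of the two partners at ωB97M-V/def2-TZVP//B3LYP-D3(BJ)/def2-SVP in the gas phase. Counted from the complex of the two partners the barrier in electronic energy at B3LYP-D3(BJ)/def2-SVP in the gas phase is 8.6 kcal/mol higher than counted from the separated molecules. One caution: in a basis of this size each partner borrows the other's basis functions once the two are close, which lowers the complex and the transition state by a few kcal/mol against the separated molecules (basis-set superposition).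

That leaves where the step leads. The path ends with a reaction energy of -27.1 kcal/mol in electronic energy between the minima at the two ends of the path at ωB97M-V/def2-TZVP//B3LYP-D3(BJ)/def2-SVP in the gas phase. The calculation also has a reaction energy of -20.3 kcal/mol in electronic energy between the minima at the two ends of the path at B3LYP-D3(BJ)/def2-SVP in the gas phase. The two sides stand at a reaction energy of -33.4 kcal/mol in electronic energy between the separate, relaxed molecules of the two sides at ωB97M-V/def2-TZVP//B3LYP-D3(BJ)/def2-SVP in the gas phase.

The blind forecast of -27.0 kcal/mol for the reaction energy in electronic energy between the separate, relaxed molecules of the two sides at ωB97M-V/def2-TZVP//B3LYP-D3(BJ)/def2-SVP in the gas phase was 6.4 kcal/mol too high.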